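A: The forecaster could see the structures, the bonds that change, the level, the medium and what was asked, and it could see no number of the calculation. The reaction in front of it was this: `O[C@H]1[C@H](n2c3nccc(c3[c:2]([CH:8]=[CH2:5])c2)N)O[C@@H]([C@H]1O)CO.C1CCCC[CH:7]1>>c1cc(N)c2c(n(c[c:2]2[CH:8][CH2:5][CH:7]2CCCCC2)[C@H]2[C@H](O)[C@H](O)[C@@H](CO)O2)n1`

B: What is drawn there?

A: In kind, the step is an attack of a carbon radical on the unsubstituted end of a vinyl arene.

B: Which atoms should I watch?

A: The substrate carries a vinyl group on C2 of the ring, with C8 attached to C2 and C5 as the methylene carbon. C7 is the radical carbon of the cyclohexyl radical. As drawn, C5-C7 forms and C5-C8 drops to a single bond. In the product the radical carbon is C8.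

B: How did the forecaster get from that to a barrier?

A: The forecaster reasoned that attack at the unsubstituted terminus would give a stabilized radical at C8, delocalized into the ring. It expected a strongly exothermic step. The forecaster judged the cyclohexyl radical to be nucleophilic and the alkene to be electron-rich. It reasoned that polarity would therefore work somewhat against the addition. The barrier should resemble that for addition to a styrene-like alkene or lie slightly above it. The forecaster assumed that a dispersion contact between the partners would be partly lost at the transition state and that this would add a little to the barrier.

B: And the forming bond?

A: The forecaster thought of the length typical for carbon radical additions to conjugated alkenes. It reasoned that an exothermic addition with a secondary radical should fall right there. It guessed one figure for the barrier and one length for C5-C7 at the saddle.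

B: Now the calculation. What stands behind its numbers?

A: Behind geometries and energies stands a neural network potential named OrbMol v2. Then the convention: counting starts at the complex of the two partners, with gas-phase electronic energy.

B: How much energy does the step release, and how high is the climb?

A: The calculation returns a -31.9 kcal/mol reaction energy between the two end minima. For the climb it has a barrier of 7.5 kcal/mol. The blind forecast of 7.5 kcal/mol for the barrier came out right to the printed digit. The barrier is counted from a single arrangement and conformer of the partners, and a lower one may exist.

B: What about the vinyl bond?

A: The optimised structures have C5-C8 measuring 1.33 Å at the reactant end, C5-C8 measuring 1.35 Å in the transition state and C5-C8 measuring 1.49 Å at the end of the path.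

B: And C8-C2, the bond from C8 to the ring?

A: There the structures give C8-C2 at 1.46 Å in the path's first minimum, C8-C2 measuring 1.46 Å at the saddle and C8-C2 measuring 1.39 Å at the product end of the path.

B: That leaves the new bond.

A: The computed structures show C5-C7 at 1.54 Å at the path's end and C5-C7 measuring 2.35 Å in the transition state. The forecast of 2.32 Å for C5-C7 was 0.03 Å too short. The potential was fitted to ωB97M-V with def2-TZVPD.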